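The bonds to be made and broken stand in the labelled reaction `CC[C:9]1=[C:6](Cl)[CH2:3][S:1](=O)(=O)[CH2:5]1>>CC[C:9]([C:6](Cl)=[CH2:3])=[CH2:5].O=[S:1]=O`. C3-S1 and C5-S1 break, C3-C6 and C9-C5 each rise to a double bond, and C6-C9 drops to a single bond. The five-membered ring closed through S1 opens, S1 leaves with its two oxygens, and the chlorine on C6 and the ethyl group on C9 stay where they are. The step drawn here, read from left to right, is a cheletropic loss of sulfur dioxide from a 3-sulfolene to a diene. Yet "the barrier" of this one saddle point can be quoted as several numbers, all of them correct. How high is it in the plainest reckoning? How far does the figure move from one kind of energy to the next? What do other levels give on the same geometries, and what does a continuum medium do to it?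

The convention comes first: unless something else is named, an energy here is an electronic energy at ωB97M-V/def2-TZVP on geometries from B3LYP-D3(BJ)/def2-SVP in the gas phase, and a barrier is counted from the minimum at the reactant end of the path. The saddle point of this step has a barrier in electronic energy above the minimum at the reactant end of the path at ωB97M-V/def2-TZVP//B3LYP-D3(BJ)/def2-SVP in the gas phase that comes to 35.3 kcal/mol.

The bare electronic energy is where the walk through the kinds of energy starts, and zero-point vibration is its first addition. With that addition the step shows a barrier in electronic energy with zero-point energy above the minimum at the reactant end of the path at ωB97M-V/def2-TZVP//B3LYP-D3(BJ)/def2-SVP in the gas phase that comes to 33.3 kcal/mol. Enthalpy is the next kind. The same saddle point then carries a barrier in enthalpy above the minimum at the reactant end of the path at ωB97M-V/def2-TZVP//B3LYP-D3(BJ)/def2-SVP in the gas phase that comes to 33.6 kcal/mol. The free energy comes next. Here the step stands at a barrier in free energy (harmonic, 1 atm) above the minimum at the reactant end of the path at ωB97M-V/def2-TZVP//B3LYP-D3(BJ)/def2-SVP in the gas phase that comes to 33.2 kcal/mol. The low modes can be treated differently. That treatment leaves the step with a barrier in free energy (low modes after Grimme, 1 atm) above the minimum at the reactant end of the path at ωB97M-V/def2-TZVP//B3LYP-D3(BJ)/def2-SVP in the gas phase that comes to 33.0 kcal/mol. The standard state of a free energy is the reference concentration of each dissolved species to which that free energy refers. Under that reference, the first treatment leaves a barrier in free energy (harmonic, 1 M) above the minimum at the reactant end of the path at ωB97M-V/def2-TZVP//B3LYP-D3(BJ)/def2-SVP in the gas phase that comes to 33.2 kcal/mol. The second treatment leaves a barrier in free energy (low modes after Grimme, 1 M) above the minimum at the reactant end of the path at ωB97M-V/def2-TZVP//B3LYP-D3(BJ)/def2-SVP in the gas phase that comes to 33.0 kcal/mol.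

Now the geometries stay as they are and the level varies. On the geometries optimised at B3LYP-D3(BJ)/def2-SVP, the saddle point's and those of the minima on both sides, the barrier in electronic energy above the minimum at the reactant end of the path in the gas phase comes to 20.2 kcal/mol at B3LYP-D3(BJ)/def2-SVP, 24.9 kcal/mol at B3LYP/6-31G(d), 34.7 kcal/mol at PBE0-D3(BJ)/def2-TZVP, 36.2 kcal/mol at ωB97X-D/def2-TZVP and 35.3 kcal/mol at ωB97M-V/def2-TZVP. Each value also stands at a shift from the level of those geometries. Taken in turn, in electronic energy in the gas phase, the change from B3LYP-D3(BJ)/def2-SVP to B3LYP/6-31G(d)//B3LYP-D3(BJ)/def2-SVP raises the barrier, counted from the minimum at the reactant end of the path, by 4.7 kcal/mol. Next, in electronic energy in the gas phase, the change from B3LYP-D3(BJ)/def2-SVP to PBE0-D3(BJ)/def2-TZVP//B3LYP-D3(BJ)/def2-SVP raises the barrier, counted from the minimum at the reactant end of the path, by 14.5 kcal/mol. Finally, in electronic energy in the gas phase, the change from B3LYP-D3(BJ)/def2-SVP to ωB97X-D/def2-TZVP//B3LYP-D3(BJ)/def2-SVP raises the barrier, counted from the minimum at the reactant end of the path, by 15.9 kcal/mol.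

The medium remains. Going from the gas phase to a conductor-like polarizable continuum model of acetonitrile at B3LYP-D3(BJ)/def2-SVP, in electronic energy, raises the barrier, counted from the minimum at the reactant end of the path, by 1.3 kcal/mol. Alongside it, going from the gas phase to the SMD (solvation model based on density) continuum model of acetonitrile at B3LYP-D3(BJ)/def2-SVP, in electronic energy, raises the barrier, counted from the minimum at the reactant end of the path, by 1.5 kcal/mol. Alongside these, going from the gas phase to a conductor-like polarizable continuum model of toluene at B3LYP-D3(BJ)/def2-SVP, in electronic energy, moves the barrier, counted from the minimum at the reactant end of the path, by 0.8 kcal/mol, which counts as about the same.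

The step leads to the diene and sulfur dioxide. The path closes with a 2.4 kcal/mol reaction energy in electronic energy between the minima at the two ends of the path at B3LYP-D3(BJ)/def2-SVP in the gas phase. Its counterpart is a 15.8 kcal/mol reaction energy in electronic energy between the minima at the two ends of the path at ωB97M-V/def2-TZVP//B3LYP-D3(BJ)/def2-SVP in the gas phase.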